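Which bonds have to be made and broken to get from the left side to the right side of `C[C@@H:9](Cc1ccccc1)[C:3](=O)[CH:8]=[N+:5]=[N-:2]>>C[C@@H:9](Cc1ccccc1)[CH:8]=[C:3]=O.[N:5]#[N:2]`, and what sits at each atom involved?

The step drawn here, read from left to right, is a Wolff rearrangement.

C9-C8 forms, C9-C3 breaks and C8-N5 breaks. Two further bonds change their order in the same step: C3-C8 rises to a double bond and N5-N2 rises to a triple bond. That makes five bonds to keep in view, among five labelled atoms.

Now the single molecule on the left, `C[C@@H:9](Cc1ccccc1)[C:3](=O)[CH:8]=[N+:5]=[N-:2]`. C3 is a carbonyl carbon, with a double bond to oxygen and single bonds to C9 and C8. C8 carries one hydrogen and links C3 to the diazo group. In that group C8 is double-bonded to N5, and N5 is double-bonded to N2. N5 bears a formal positive charge and N2 a formal negative charge. C9 is a stereocentre, and its four different substituents are one hydrogen, a methyl group, a benzyl group and C3. The phenyl ring of the benzyl group has six carbons, and neither that ring nor the methylene carbon joining it to C9 carries a label. None of their bonds stands among those that change.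

On the right there are two molecules. In the ketene `C[C@H:9]([CH:8]=[C:3]=O)Cc1ccccc1`, the new link is the one between C9 and C8, and C8 now stands between C9 and C3. C3 bears two double bonds, one to C8 and one to oxygen, and no other substituent. C8 keeps its hydrogen, and C9 keeps its hydrogen, methyl group and benzyl group. N5 and N2 make up `N#N`, in which neither atom bears a formal charge.

Counted from the reactant at its lowest located minimum; in this class one molecule passes through the saddle point; all at B3LYP-D3(BJ)/def2-SVP, geometries and harmonic frequencies too, as an ideal gas at 298.15 K and 1 atm.

From electronic to Gibbs free energy a barrier adds three changes: zero-point energy, thermal enthalpy, and entropy times minus the temperature.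

In electronic energy 41.6 kcal/mol, in free energy 38.2 kcal/mol: this reaction's correction comes to -3.4 kcal/mol.

One molecule keeps its translation and nearly all its rotation: the entropy term alone comes to -0.6 kcal/mol.

104 reactions of the class are counted: their median correction is -4.9 kcal/mol, and four of five run from -5.6 kcal/mol to -3.6 kcal/mol; here it lies over that range.

Among these reactions a correction of -4.9 kcal/mol brought the electronic barrier to the one in free energy, within a margin of 1.3 kcal/mol, in at least four cases in five.

What the median correction gives here, 36.7 kcal/mol, misses the computed 38.2 kcal/mol by 1.5 kcal/mol: outside the margin. With the geometries unchanged, a better level, ωB97M-V/def2-TZVP, gives this step an electronic barrier of 33.3 kcal/mol.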